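The forecaster could see the structures, the bonds that change, the level and the medium. It could see no number of the calculation.

The reaction as drawn is `CCOc1[c:1]([Cl:4])cnn(c1=O)C1CCCCC1.c1c[n-:3]nc1>>c1cc[n:3](-[c:1]2cnn(C3CCCCC3)c(c2OCC)=O)n1.[Cl-:4]`. The change drawn is an attack by an anion at an aromatic carbon that carries a halogen. The ring of the substrate has six atoms, two of them adjacent nitrogens, and a cyclohexyl group stands on one of these nitrogens. C1 carries Cl4 and lies next to the carbon with the ethoxy group. N3 is a ring nitrogen of the pyrazolide. Between the two sides, C1-N3 forms and C1-Cl4 breaks.

What should make this attack possible, and what should hinder it? The forecaster reasoned that addition at C1 would push charge onto the ethoxy-bearing carbon and on into the ring carbonyl. That should give real activation. The forecaster thought the ethoxy group would donate electron density into the carbon under attack. It judged that the delocalised pyrazolide would be only a moderate nucleophile, although in the gas phase it should be a bare anion. The forecaster reasoned that this nucleophile, the ethoxy neighbour and the lost ring conjugation would all push the barrier up.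

What should the transition state look like? The forecaster expected chloride to leave readily and the ring to offer only moderate stabilisation of an adduct. The forecaster pictured a tetrahedral-like transition state with the incoming nitrogen substantially bonded and the carbon-chlorine bond moderately stretched.

How high is the climb? The source of structures and energies is a neural network potential, OrbMol v2. Gas-phase electronic energy is meant, measured from the two partners' complex. Attack at C1 costs a barrier of 16.4 kcal/mol. The blind forecast of 17.0 kcal/mol for the barrier came out 0.6 kcal/mol too high. For the step as a whole the computation shows a -28.5 kcal/mol reaction energy, between the path's two minima, where the products stay together as one complex. One arrangement and conformer of the partners was followed, and a lower one is not ruled out.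

How do the new bond and the breaking bond look in the optimised structures? GFN2-xTB yielded both the charges and the Wiberg bond orders. The new bond has a bond order of 0.44 for C1-N3 in the transition structure. Two lengths describe it: C1-N3 measuring 1.41 Å at the product end, and C1-N3 measuring 1.90 Å at the saddle point. The guess of 1.87 Å for C1-N3 was 0.03 Å too short.

That leaves the bond to chlorine. The computed structure has a bond order of 0.90 for C1-Cl4. Two lengths describe this bond too: C1-Cl4 measuring 1.73 Å at the reactant end, and C1-Cl4 measuring 1.79 Å at the transition state. The guess of 2.05 Å for C1-Cl4 turned out 0.26 Å too long. The potential approximates ωB97M-V in def2-TZVPD. To match DFT on similar steps, the energy of the saddle point was lowered by three tenths of a kcal/mol.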